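Question: what happens to the bonds in the step `C[C@H:3]1[C:2](=[O:5])[CH2:1][CH:9]=[C:7]1C1CC1>>C/[CH:3]=[C:7](\C1CC1)[CH:9]=[CH2:1].[C-:2]#[O+:5]`, and how high is its barrier?

C3-C2 and C1-C2 break, and no new connection between atoms forms. These two bonds are the ones that hold C2 in the ring, so C2 leaves with O5 as carbon monoxide. The reactant is a ketone with a five-membered ring. C2 carries the double bond to O5, C1 is a methylene group, C9 and C7 share the carbon-carbon double bond of the ring, and C3 stands between C7 and C2. C3 carries a methyl group and one hydrogen, and C7 carries a cyclopropyl group. Once C2 has left, the remaining ring carbons form an open chain in the order C3, C7, C9, C1.

Now the valences can be counted. C3 and C1 each lose a neighbour, and each makes this up with a second bond to carbon: C3-C7 rises to a double bond, and C9-C1 rises to a double bond. C7 and C9 cannot then keep their double bond to each other, and C7-C9 drops to a single bond. The product chain is therefore a conjugated diene. C2-O5, a double bond in the ketone, is drawn as a triple bond in carbon monoxide, with a formal negative charge on C2 and a formal positive charge on O5. No hydrogen changes its atom: C1 keeps two, C9 keeps one and C3 keeps one. C3 is a stereocentre in the reactant. In the diene it is a doubly bonded carbon. The methyl group and the cyclopropyl group stay on their carbons, and the three-membered ring takes no part in the bond changes as drawn.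

What remains is the height of the barrier on the way from the ring ketone to the diene and carbon monoxide.

No structure was relaxed in a solvent: each number there rests on single points at the gas-phase geometries and is set against the gas phase; energies are electronic, at B3LYP-D3(BJ)/def2-SVP, the barrier counted from the minimum at the reactant end of the path; 0.5 kcal/mol or less counts as about the same.

The calculation gives a barrier of 52.7 kcal/mol in the gas phase for this step.

The conductor-like model raises the barrier by 1.9 kcal/mol in acetonitrile and raises it by 1.1 kcal/mol in toluene.

SMD raises the barrier by 3.3 kcal/mol in acetonitrile and raises it by 2.6 kcal/mol in toluene.

For toluene SMD leaves the barrier 1.5 kcal/mol above the conductor-like model's, the larger of the two gaps between the models.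

Charges are IAO charges.

The labelled atoms are the ring carbons C1, C2, C3, C7 and C9 and the carbonyl oxygen O5, and the bonds that change at them are C3-C2 and C1-C2, which break, C3-C7 and C9-C1, which rise to double bonds, C7-C9, which drops to a single bond, and C2-O5, which becomes a triple bond.

At the transition state the labelled atoms bear 0.41 e less charge, signs aside, than at the reactant end of the path.

In every 100 steps computed alike whose labelled atoms bear over 0.10 e less charge, signs aside, at the transition state, acetonitrile in the conductor-like model lowers the barrier in 31, raises it in 33 and leaves it about the same in 36: this step belongs to the 33 with the higher barrier; in SMD acetonitrile raises this step's barrier.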